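`CC[C:1]#[N+:8][CH2-:7].CC[CH:3]=[C:9](C)C>>CC[C:1]1=[N:8][CH2:7][C:9](C)(C)[C@H:3]1CC`

`CC[C:1]#[N+:8][CH2-:7].C[C:9](C)=[CH:3]C(F)F>>CC[C:1]1=[N:8][CH2:7][C:9](C)(C)[C@H:3]1C(F)F`

Taken from left to right as drawn, each of the two reactions is a 1,3-dipolar cycloaddition of a nitrile ylide to an alkene.

One change separates the two reactions: the ethyl group on C3 in the ethyl member is a difluoromethyl group in the difluoromethyl member. On the left-hand side, both members have the same nitrile ylide, a chain of C1, N8 and C7 with the formal positive charge on N8, the formal negative charge on C7 and an ethyl group of its own on C1; that one is not the group that varies. Its partner is an alkene with a double bond C3-C9 and two methyl groups on C9. The right-hand side of each member is one neutral molecule with a five-membered ring. The ring atoms are C1, N8, C7, C9 and C3. The new bonds are C1-C3 and C7-C9: two bonds form, and none breaks as drawn. C3-C9 drops to a single bond, and the carbon-nitrogen triple bond of the ylide is a double bond in the ring. The varied group sits directly on C3, an atom whose bonds change, on both sides: on the left at one end of the alkene double bond, on the right on a ring carbon bonded to C1 and C9.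

The four reaction energies are electronic energies, computed for the gas phase; which member has the lower, that is the more negative, reaction energy is said only for differences above 1.0 kcal/mol; the four numbers rest on the structures optimised at B3LYP-D3(BJ)/def2-SVP; right-hand side less left-hand side, taken between the separate, relaxed molecules of the two sides: that is either member's reaction energy.

The reaction energies at M06-2X/def2-TZVP are -72.3 kcal/mol (the ethyl member) and -74.5 kcal/mol (the difluoromethyl member), so that the difluoromethyl member lies 2.2 kcal/mol lower.

The ethyl member has a reaction energy of -76.3 kcal/mol at ωB97M-V/def2-TZVP, the difluoromethyl member one of -78.4 kcal/mol: the difluoromethyl member is lower in reaction energy by 2.1 kcal/mol.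

Subtracting the ethyl member's reaction energy from the difluoromethyl member's gives the energy of a formal exchange: the difluoromethyl member's reaction forwards, the ethyl member's backwards.

Putting ωB97M-V/def2-TZVP in place of M06-2X/def2-TZVP shifts the ethyl member's reaction energy by -4.0 kcal/mol and the difluoromethyl member's by -3.9 kcal/mol; that takes the difference from -2.2 kcal/mol to -2.1 kcal/mol: a change of 0.1 kcal/mol.

In this class, where 328 pairs of 315 reactions are counted, the median shift of a reaction energy is 3.7 kcal/mol in size, the median change of a difference 0.2 kcal/mol; eight in ten differences change by 0.4 kcal/mol or less; of 211 pairs with a lower member at M06-2X/def2-TZVP, that member is still the lower at ωB97M-V/def2-TZVP in 201, the other one in none, and the call is too close in 10; this pair was itself counted for the class.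

On a further pair from this class, carry the difference at M06-2X/def2-TZVP over unchanged; eight times out of ten the difference at ωB97M-V/def2-TZVP lies within 0.4 kcal/mol of that; the ranking is kept in 201 of 211 ranked pairs; one reaction energy alone shifts by 3.7 kcal/mol in the median, at least double the 0.2 kcal/mol of a difference; the 0.4 kcal/mol reflects how the differences scatter, not how accurate either level is.

This pair's own difference changes by 0.1 kcal/mol between the two settings, within the rule's 0.4 kcal/mol; the ranking is the same both times: the difluoromethyl member lies lower at M06-2X/def2-TZVP and at ωB97M-V/def2-TZVP.

How often such an estimate holds was counted on some computed cases of the class; for further cases it may hold less often.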